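Both paths start from the same ketone, `CCC1=CCC(=O)[C@@H]1C`, a five-membered ring with an ethyl group on one alkene carbon and a methyl group on the ring carbon between the carbonyl group and that alkene carbon. Both also lose the carbonyl unit as carbon monoxide, `[C-]#[O+]`, and leave an open-chain diene. The labelled structure `CC[C:1]1=[CH:2][CH2:9][C:5](=[O:3])[C@@H:8]1C` names the atoms. The carbonyl carbon C5 carries O3 and is bonded to the ring atoms C9 and C8. C1 and C2 are the alkene carbons, C9 is the methylene carbon between C2 and C5, and C8 holds the methyl group and is joined to C1. Two bonds break, C9-C5 and C8-C5, and the ring opens. C9-C2 rises to a double bond, C1-C8 rises to a double bond, C5-O3 rises to a triple bond, and C2-C1 drops to a single bond. The ethyl group stays on C1 and the methyl group stays on C8.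

The bonds that change are the same on both paths, and what tells the paths apart is their name: the new C1-C8 double bond has two possible geometries. One path gives the Z-alkene `C=C/C(=C\C)CC`, the other the E-alkene `C=C/C(=C/C)CC`. Written with its labels, the Z-alkene path is `CC[C:1]1=[CH:2][CH2:9][C:5](=[O:3])[C@@H:8]1C>>CC/[C:1]([CH:2]=[CH2:9])=[CH:8]/C.[C-:5]#[O+:3]`, and the E-alkene path is `CC[C:1]1=[CH:2][CH2:9][C:5](=[O:3])[C@@H:8]1C>>CC/[C:1]([CH:2]=[CH2:9])=[CH:8]\C.[C-:5]#[O+:3]`.

The changes can be followed along each path by bond order, and by bond order is meant the Wiberg bond order in the IAO basis, at B3LYP-D3(BJ)/def2-SVP. How far have the bonds to C5 come at each transition state? How high is each barrier? Where do the two transition states differ?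

On the Z-alkene path the bond to the methylene carbon gives a measure of progress: C9-C5 has covered 64% of the way to its product bond order at the Z-alkene transition state. Turning to the E-alkene path, C9-C5 has covered 58% of the way to its product bond order at the E-alkene transition state. The other bond to C5 on this path is C8-C5, and C9-C5 and C8-C5 are about equally far along at the E-alkene transition state.

The height of the two saddle points is the next question. Energies are given in electronic energy at ωB97M-V/def2-TZVP//B3LYP-D3(BJ)/def2-SVP in the gas phase, unless something else is named, and a barrier is counted from the reactant at its lowest located minimum. Set side by side, from the E-alkene path to the Z-alkene path the barrier in electronic energy above the reactant at its lowest located minimum at ωB97M-V/def2-TZVP//B3LYP-D3(BJ)/def2-SVP in the gas phase goes up by 4.4 kcal/mol, from 56.2 kcal/mol to 60.6 kcal/mol. On these barriers, the E-alkene path is favoured over the Z-alkene path, of the paths computed.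

Where do the two transition states differ? The comparison starts with the progress of the breaking bonds: the two paths are about the same in the mean share of their change in bond order that the two breaking bonds have made and the share of its change in bond order that C8-C5 has made, all at the transition state. A further measure of the saddle points is the synchronicity. In the calculation, the synchronicity at the Z-alkene transition state, 0.94, is smaller than that at the E-alkene transition state, 1.00.

The two sets of products remain to be placed against the reactant. For these, the reaction energy in electronic energy between the separate, relaxed molecules of the two sides at ωB97M-V/def2-TZVP//B3LYP-D3(BJ)/def2-SVP in the gas phase on the E-alkene path, 25.8 kcal/mol, and that on the Z-alkene path, 26.7 kcal/mol, are about the same. For a second pair of barriers, the barrier in electronic energy above the reactant at its lowest located minimum at B3LYP-D3(BJ)/def2-SVP in the gas phase on the Z-alkene path, 57.4 kcal/mol, is higher than that on the E-alkene path, 53.3 kcal/mol.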